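How do these two molecules line up when they join, and how high is the barrier each way?

Let us take it slowly and begin with what is drawn. In `CC[C:5]#[N+:9][N-:7]C` the carbon C5 carries an ethyl group and is bonded to N9, and N9 is bonded to N7, which carries a methyl group. N9 has the formal positive charge and N7 the formal negative charge. In `c1cncc([C:8]#[CH:3])c1` the triple bond joins C8, which carries the pyridine ring, to C3, which carries only a hydrogen. The two ends of the first molecule, C5 and N7, must each bond to one carbon of the alkyne, and there are two ways of pairing them.

The names of the paths tell you where C8, the substituted carbon, ends up. In the substituted carbon at carbon path, C5-C8 forms and N7-C3 forms: `CC[C:5]#[N+:9][N-:7]C.c1cncc([C:8]#[CH:3])c1>>CC[c:5]1[n:9][n:7](C)[cH:3][c:8]1-c1cccnc1`. In the substituted carbon at nitrogen path, C5-C3 forms and N7-C8 forms: `CC[C:5]#[N+:9][N-:7]C.c1cncc([C:8]#[CH:3])c1>>CC[c:5]1[n:9][n:7](C)[c:8](-c2cccnc2)[cH:3]1`. In both paths the reacting atoms form a ring of five atoms at the transition state. Both products carry the same groups on that new ring. In the first, the pyridine ring stands next to the carbon with the ethyl group; in the second, it stands next to the nitrogen with the methyl group.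

A forecaster saw these structures and no numbers. The forecaster pictured C5 as the end of the dipole that would make the strongest bond to the alkyne. It reasoned that the pyridine ring would draw the larger lobe of the accepting orbital onto C3. C3 should also be the more exposed carbon. The forecaster thought that C5 meeting C8 would press the ethyl group and the pyridine ring against each other. The forecaster expected that the substituted carbon at nitrogen path would have the lower barrier.

The setting, unless another is named: electronic energy, ωB97M-V/def2-TZVP//B3LYP-D3(BJ)/def2-SVP, the gas phase, with a barrier measured from the separated molecules. On the barriers themselves, the blind forecast that the substituted carbon at nitrogen path would have the lower barrier does not hold: the barrier in electronic energy above the separated molecules at ωB97M-V/def2-TZVP//B3LYP-D3(BJ)/def2-SVP in the gas phase on the substituted carbon at nitrogen path, 5.2 kcal/mol, and that on the substituted carbon at carbon path, 6.0 kcal/mol, are about the same.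

Now walk along each path to its transition state. The bond orders are of Wiberg's kind, in the IAO basis and the charges are IAO charges, at B3LYP-D3(BJ)/def2-SVP. Take the pairing of C5 with C8: C5-C8 has covered 14% of the way to its product bond order at the transition state of the substituted carbon at carbon path, and N7-C3 has covered 18% of the way to its product bond order. In the other orientation, C5-C3 has covered 17% of the way to its product bond order at the transition state of the substituted carbon at nitrogen path, and N7-C8 has covered 11% of the way to its product bond order. The transition state is early in both paths.

You asked about height. Set the two barriers side by side: the barrier in electronic energy above the separated molecules at ωB97M-V/def2-TZVP//B3LYP-D3(BJ)/def2-SVP in the gas phase of the substituted carbon at carbon path and that of the substituted carbon at nitrogen path lie 0.8 kcal/mol apart, which counts as about the same. The substituted carbon at nitrogen path and the substituted carbon at carbon path lie too close to name a winner.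

What, then, tells the two transition states apart? The two paths are about the same in the charge on C5 and the charge on N7, all at the transition state. The atoms left to compare are the two alkyne carbons. In one orientation the calculation shows -0.23 e on C3 at the transition state of the substituted carbon at nitrogen path and -0.04 e on C8. The rival orientation has -0.19 e on C3 at the transition state of the substituted carbon at carbon path and -0.08 e on C8.

What about the two products, once relaxed? The reaction energy in electronic energy between the separate, relaxed molecules of the two sides at ωB97M-V/def2-TZVP//B3LYP-D3(BJ)/def2-SVP in the gas phase on the substituted carbon at nitrogen path, -112.6 kcal/mol, and that on the substituted carbon at carbon path, -113.1 kcal/mol, are about the same.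

And the geometry's own level? The barrier in electronic energy above the separated molecules at B3LYP-D3(BJ)/def2-SVP in the gas phase on the substituted carbon at carbon path, 2.4 kcal/mol, is higher than that on the substituted carbon at nitrogen path, 1.3 kcal/mol.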